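Look at two drawings with me: `[CH2:1]=[CH2:11].[H]/N=C\[C:9](=N/[H])[NH:13]C>>[H]/N=C\[C:9](=N/[H])[CH2:1][CH2:11][NH:13]C` is the first reaction, and `[O:10]=[CH2:4].C/[N:2]=[CH:3]\[NH:7]N>>C[N:2]([O:10][CH3:4])/[CH:3]=[N:7]/N` is the second reaction. Keep your eye on the labels, and we will read each drawing atom by atom.

Start with the first reaction. What goes in? Ethylene goes in, with a double bond C11-C1 between its two methylene ends. Beside it stands a short chain of carbon and nitrogen built around C9. C9 carries an imine nitrogen with a hydrogen on it, a neighbouring carbon that belongs to a second imine group, and N13. Read from C9, this part of the drawing is an amidine, with N13 as its amino nitrogen. N13 bears a hydrogen and a methyl group.

Now follow the labels across the arrow. C1-C9 forms and C11-N13 forms, while N13-C9 breaks. C11-C1 drops to a single bond. The reacting atoms C9, N13, C11 and C1 form a ring of four atoms at the transition state. Walk round that ring and every edge is a bond that changes: C9 to N13, N13 to C11, C11 to C1, C1 to C9. And what is new at the end? A two-carbon chain now links C9 to N13, where the start had a direct bond between them. The ethylene carbons have been set into the single bond of the amidine. C9 is now the carbon of an imine, and N13 is an amine nitrogen between C11 and the methyl group, still with its hydrogen. Each barrier is counted from the separated molecules; all stand at ωB97M-V/def2-TZVP on geometries from B3LYP-D3(BJ)/def2-SVP in the gas phase. Zero-point and thermal terms come from a frequency calculation at B3LYP-D3(BJ)/def2-SVP, at 298.15 K. The first reaction's barrier in kcal/mol: electronic energy 55.6; with zero-point energy 57.7; enthalpy 56.3; free energy (harmonic, 1 atm) 69.6; free energy (low modes after Grimme, 1 M) 67.7.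

Now turn to the second reaction. Formaldehyde goes in here, with its methylene carbon C4 double bonded to O10. Beside it stands a chain that you can read from left to right: a methyl group on N2, the double bond N2-C3, a hydrogen on C3, the single bond C3-N7, and then N7, which bears H7 and a terminal amino group. Here too, follow the labels across the arrow. C4-H7 forms and N2-O10 forms, while N7-H7 breaks. C3-N7 rises to a double bond. N2-C3 drops to a single bond, and C4-O10 drops to a single bond. The reacting atoms C4, O10, N2, C3, N7 and H7 form a ring of six atoms at the transition state. H7 has travelled from N7 to C4, and the oxygen has gained a bond to N2. Read the end of the drawing now. N2 carries the methyl group, a methoxy group made of O10 and C4, and C3. The chain beyond C3 has become a hydrazone, with C3 double bonded to N7 and the amino group on N7. From electronic energy to free energy, the second reaction's barrier in kcal/mol reads 60.6 (electronic energy), 60.2 (zero-point energy added), 58.7 (enthalpy), 72.7 (free energy, harmonic, 1 atm), 70.3 (free energy, low modes after Grimme, 1 M). At 298.15 K a move of the standard state from 1 atm to 1 M takes 1.9 kcal/mol (RT ln 24.46) off both free-energy barriers: two molecules become one saddle point in each reaction. The low modes' treatment after Grimme moves the first reaction's barrier by 0.0 and the second's by -0.5 kcal/mol in the last step, apart from the standard state.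

Go back to the drawings and hold them next to each other. In each reaction two bonds form and one breaks. Ethylene and formaldehyde each open a double bond. Each ring at the transition state is made of changing bonds all the way round, with four atoms in the first reaction and six in the second. The new links differ: the first reaction makes a carbon-carbon and a carbon-nitrogen link, the second a carbon-hydrogen and a nitrogen-oxygen link. The bond that breaks in the first reaction joins carbon to nitrogen, and the one that breaks in the second joins nitrogen to hydrogen. A double bond also moves along the chain in the second reaction, while the two imine groups of the first reaction keep their drawn double bonds. Lay the two drawings side by side and you find that one or more of the bonds that form or break in the second reaction end at a hydrogen atom, in the first reaction none does; both start from two molecules and end as one; the two are paired because their electronic barriers lie within 5.0 kcal/mol, their heavy atoms within three, they share no molecule and are not of one class. The second reaction's barrier is the higher in both: by 5.0 kcal/mol in electronic energy and by 2.6 kcal/mol in free energy (low modes after Grimme, 1 M), a gap narrower by 2.4 kcal/mol. Step by step, the first reaction's barrier less the second's changes by +2.5 with zero-point energy, by +0.1 on the way to enthalpy, by -0.7 on the way to free energy and by +0.5 kcal/mol in the last step; a plus raises the first reaction's barrier against the second's. The largest of the four parts is that of zero-point energy; that step leads in 57 of every 100 pairs of this kind (a hydrogen at the changing bonds in one reaction alone; both from two molecules to one) chosen as this one is, computed alike, in which one step leads at all; the parts of zero-point energy and of the step to free energy have opposite signs. Adding zero-point energy moves the second reaction's barrier by -0.4 and the first reaction's by +2.1 kcal/mol: the second reaction's step is the lower. In the drawing of the second reaction, N7-H7 sits on the nitrogen between C3 and the terminal amino group. Counted off the drawings, the first reaction has eleven bonds to hydrogen at its start and the second nine. Above 2,500 cm-1 the first reaction has eleven modes in the two separate molecules and eleven at the saddle point, the second nine and eight; in both the first count equals the number of bonds to hydrogen atoms; in the second reaction one bond to hydrogen breaks, N7-H7, and one such mode is missing at the saddle point; in the first reaction none breaks and none is missing. The modes above 2,500 cm-1 move the first reaction's barrier by -0.3 and the second's by -4.8 kcal/mol: the second reaction's part is the lower; all other modes together move the first's by +2.4 and the second's by +4.4 kcal/mol. In the second reaction all other modes together give back about what the modes above 2,500 cm-1 take. In this pair, as in 67 of 100 of its kind, the lower zero-point step is that of the reaction with a hydrogen among the atoms whose bonds form or break; here every pair of the kind is counted, whichever step leads, and only the two zero-point steps are compared.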